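`c1ccc([C@H:6]([F:7])[CH2:2][SiH3:4])nc1>>[F:7][SiH3:4].c1ccc([CH:6]=[CH2:2])nc1`

`COC(=O)c1ccc([C@@H:6]([F:7])[CH2:2][SiH3:4])cc1>>COC(=O)c1ccc([CH:6]=[CH2:2])cc1.[F:7][SiH3:4]`

Read from left to right, both reactions drawn here are of one class: each is a four-centre beta-elimination of a 2-substituted ethylsilane.

The single change between the two structures is the aromatic group on C6: a pyridine ring in the 2-pyridyl member, a benzene ring carrying a methyl ester in the 4-(methoxycarbonyl)phenyl member. In the 2-pyridyl member, C6 is joined to the ring carbon next to the ring nitrogen. In the 4-(methoxycarbonyl)phenyl member, the ester group stands on the ring carbon opposite the one joined to C6, para to the chain. The rest is drawn alike in both: a two-carbon chain in which C6 carries F7, one hydrogen and the ring, while C2, a methylene carbon, carries the silyl group through Si4. In both reactions, the Si4-F7 bond forms, and Si4-C2 and C6-F7 break. C2-C6 rises to a double bond. The changed group therefore stands directly on a reacting atom, C6, whose bond to F7 breaks. Each reaction gives fluorosilane, which holds Si4 and F7, and an alkene with C2 as its methylene end and the ring on C6: a vinyl pyridine from the 2-pyridyl member, a vinyl benzoate ester from the 4-(methoxycarbonyl)phenyl member.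

The numbers compared are electronic energies in the gas phase; both levels use one set of geometries, optimised at B3LYP-D3(BJ)/def2-SVP; two barriers that lie 1.0 kcal/mol or less apart count as too close to call; the zero of both barriers is the reactant at its lowest located minimum.

At B3LYP-D3(BJ)/def2-SVP the barrier is 34.8 kcal/mol for the 2-pyridyl member and 32.2 kcal/mol for the 4-(methoxycarbonyl)phenyl member: the two lie 2.6 kcal/mol apart, and the 4-(methoxycarbonyl)phenyl member has the lower barrier.

At B3LYP-D3(BJ)/def2-TZVP one finds a barrier of 30.0 kcal/mol for the 2-pyridyl member and of 28.1 kcal/mol for the 4-(methoxycarbonyl)phenyl member; the 4-(methoxycarbonyl)phenyl member's is the lower by 1.9 kcal/mol.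

The 2-pyridyl member's barrier moves by -4.8 kcal/mol from B3LYP-D3(BJ)/def2-SVP to B3LYP-D3(BJ)/def2-TZVP, the 4-(methoxycarbonyl)phenyl member's by -4.1 kcal/mol; taken as the 4-(methoxycarbonyl)phenyl member's barrier less the 2-pyridyl member's, the gap is -2.6 kcal/mol at B3LYP-D3(BJ)/def2-SVP and -1.9 kcal/mol at B3LYP-D3(BJ)/def2-TZVP, a move of 0.7 kcal/mol.

For the 174 pairs counted in this class, which 131 reactions make up, a single barrier moves by a median of 3.1 kcal/mol, the gap of a pair by a median of 0.5 kcal/mol, signs left aside; eight of ten gaps stay within 0.9 kcal/mol; the order that is called at B3LYP-D3(BJ)/def2-SVP, in 141 pairs, stands at B3LYP-D3(BJ)/def2-TZVP in 123, is turned round in none and is too close to call in 18; this pair is one of those counted.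

As for a further pair of this class, take the gap at B3LYP-D3(BJ)/def2-SVP as the estimate of the gap at B3LYP-D3(BJ)/def2-TZVP, usually to within 0.9 kcal/mol; against a gap's 0.5 kcal/mol, a barrier's own median move is 3.1 kcal/mol: twice as much or more; none of these numbers says how accurate either level is.

For this pair the gap's move is 0.7 kcal/mol: within the 0.9 kcal/mol that covers eight cases of ten; the order of the two holds, with the 4-(methoxycarbonyl)phenyl member the lower at B3LYP-D3(BJ)/def2-SVP as at B3LYP-D3(BJ)/def2-TZVP.

How often such an estimate holds was counted on some computed cases of the class; for further cases it may hold less often.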